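`FC(F)[C:3]#[N+:1][S-:6].C[C:4](C)=[N:2]C(F)(F)F>>C[C:4]1(C)[S:6][N:1]=[C:3](C(F)F)[N:2]1C(F)(F)F`

`FC(F)[C:3]#[N+:1][S-:6].C[C:4](C)=[N:2]CC#N>>C[C:4]1(C)[S:6][N:1]=[C:3](C(F)F)[N:2]1CC#N`

The pair shown is made of two reactions of a single class: each time, from left to right as drawn, a 1,3-dipolar cycloaddition of a nitrile sulfide to an imine.

One group is swapped between the two drawings: the trifluoromethyl member has a trifluoromethyl group on N2, the cyanomethyl member a cyanomethyl group there. On the left of each reaction stand two molecules. One is the nitrile sulfide, the same in both members, with a difluoromethyl group on C3, a triple bond C3-N1, a positive charge on N1 and a negative charge on S6. The other is the imine, with two methyl groups on C4, a double bond N2-C4 and the varied group on N2. On the right of each stands one molecule with a five-membered ring. That ring runs C4, S6, N1, C3, N2 and carries no formal charges. Two bonds form in both members: C3-N2 and S6-C4. No bond is lost outright. C3-N1 is a double bond on the right, and N2-C4 drops to a single bond. The varied group sits on N2 on both sides, directly on an atom whose bonds change: the imine nitrogen on the left, the ring nitrogen between C3 and C4 on the right. In the cyanomethyl member, a methylene carbon stands between N2 and the cyano group.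

Both reaction energies are defined alike: the difference between the separate, relaxed molecules of the two sides, with the left-hand side subtracted; which member has the lower, that is the more negative, reaction energy is said only for differences above 1.0 kcal/mol; the level B3LYP-D3(BJ)/def2-SVP and the gas phase are common to the four reaction energies; reactants and products keep the structures optimised at B3LYP-D3(BJ)/def2-SVP, where their harmonic frequencies are computed as well; free energy is meant at 298.15 K, with each molecule as an ideal gas at 1 atm; a product that is one molecule has less free motion than the two reactants had, and only the free energy counts that loss of entropy.

In electronic energy the trifluoromethyl member shows a reaction energy of -43.0 kcal/mol, the cyanomethyl member one of -49.7 kcal/mol, so that the cyanomethyl member lies 6.7 kcal/mol lower.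

In free energy, -23.6 kcal/mol is computed as the reaction energy of the trifluoromethyl member, -30.7 kcal/mol as that of the cyanomethyl member; the two differ by 7.1 kcal/mol, with the cyanomethyl member the lower.

Run the cyanomethyl member's reaction forwards and the trifluoromethyl member's backwards, on paper: the energy of that exchange is the cyanomethyl member's reaction energy less the trifluoromethyl member's.

As the kind of energy changes, the trifluoromethyl member's reaction energy shifts by +19.4 kcal/mol, the cyanomethyl member's by +19.0 kcal/mol; with its sign, the difference is -6.7 kcal/mol before and -7.1 kcal/mol after the change, 0.4 kcal/mol apart.

The count for this class covers 71 pairs built from 58 reactions: a reaction energy shifts by 17.4 kcal/mol in the median, a difference by 0.6 kcal/mol (sizes only); eight in ten differences change by 1.9 kcal/mol at most; a lower member can be named in electronic energy in 54 pairs: in free energy the same member is lower in 49, the other in none, and the call is too close in 5; this pair is one of the pairs counted for the class.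

Given a further pair from this class, take the difference in free energy to be its value in electronic energy: within 1.9 kcal/mol of that value eight times out of ten; in 49 of the 54 ranked pairs the lower member stays the same; a difference changes by 0.6 kcal/mol in the median, a reaction energy on its own shifts by 17.4 kcal/mol: at least twice as much; the counts compare one setting with the other and give no verdict on the harmonic treatment.

This pair's own difference changes by 0.4 kcal/mol between the two settings, within the rule's 1.9 kcal/mol; the cyanomethyl member stays the lower member, in electronic energy and in free energy.

How often such an estimate holds was counted on some computed cases of the class; for further cases it may hold less often.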